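Which groups sit on the reacting atoms? The step as drawn is `Clc1ccc([C:5](=[S:7])[O:1][c:9]2ccccc2)cc1>>Clc1ccc([C:5]([S:7][c:9]2ccccc2)=[O:1])cc1`.

As drawn, from left to right, this step is a 1,3 shift of an aryl group from oxygen to sulfur in O-aryl thiono compounds.

What does C5 carry in the reactant? It has three neighbours: S7 by a double bond, O1 by a single bond, and a benzene ring that bears a chlorine atom para to C5. S7 is a terminal atom, bonded to C5 alone.

What lies beyond O1? Its other single bond goes to C9, a ring carbon of a phenyl group with no substituent. C9 carries no hydrogen: its neighbours are O1 and two carbons of its own ring.

How are the labelled atoms linked? Read along the bonds, S7, C5, O1 and C9 form an unbranched chain, with S7 at one end and C9 at the other. Both ends of the chain belong to the same molecule, and neither structure carries a formal charge.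

Which bonds change? C9-O1 breaks and C9-S7 forms, in the same step. Between the other two labelled pairs, O1-C5 rises to a double bond and C5-S7 drops to a single bond.

What is new in the product? S7 now bridges C5 and C9 by two single bonds, and O1 is the terminal oxygen, double-bonded to C5. The product is an isomer of the reactant.

The geometries come from B3LYP-D3(BJ)/def2-SVP; the barriers, electronic energies in the gas phase, count from the reactant at its lowest located minimum. 46.2 kcal/mol at M06-2X/def2-TZVP, 43.5 kcal/mol at ωB97M-V/def2-TZVP: this step's barrier moves by -2.7 kcal/mol between the two. Computed alike, 253 steps of its class show a median move of -2.6 kcal/mol; eight of ten of those steps lie between -2.8 kcal/mol and -2.4 kcal/mol: this step lies inside that span. The barrier at M06-2X/def2-TZVP with the class's median added came within 0.2 kcal/mol of the barrier at ωB97M-V/def2-TZVP in eight of ten or more of these steps: allow for as much on a next step of the class. By themselves this step's two barriers differ by 2.7 kcal/mol; with the median added the sum reads 43.6 kcal/mol and misses by 0.1 kcal/mol: within the allowance. This step is one of the 253 steps counted.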